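`CCc1ccc[n:3][c:7]1[N:4]=[N+:6]=[N-:5]>>CCc1ccc[n:3]2[c:7]1[n:4][n:6][n:5]2`

`Fc1ccc[n:3][c:7]1[N:4]=[N+:6]=[N-:5]>>Fc1ccc[n:3]2[n:5][n:6][n:4][c:7]12`

As drawn, from left to right, either reaction is an azide-tetrazole ring closure.

In both reactions the reacting atoms are the same: the pyridine ring nitrogen N3, the ring carbon C7 bonded to it, and the azide chain N4, N6 and N5 that C7 carries through N4. Each reactant is a pyridine ring with this azide group on C7. The central azide atom N6 bears a formal positive charge, and the terminal atom N5 bears a formal negative charge. One bond forms, N3-N5, and no bond is drawn as breaking. The new bond closes a five-membered ring of N3, N5, N6, N4 and C7, and C7-N4 gains double-bond character. Each product is a fused bicycle with no formal charges as drawn: a tetrazole ring shares the atoms N3 and C7 with a six-membered ring. The one change between the two reactions is the group on the second ring neighbour of C7, a carbon atom: the ethyl member carries an ethyl group there, and the fluoro member carries a fluorine atom. That carbon neither gains nor loses a bond, and it stands next to C7, an atom of the new ring. The group stays on the six-membered ring in each product.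

One set of geometries, from B3LYP-D3(BJ)/def2-SVP, serves both kinds of energy, and the harmonic frequencies come from there too; a gap is called only where it is larger than 1.0 kcal/mol; the two barriers have one kind of zero: the reactant at its lowest located minimum; the barriers are told at B3LYP-D3(BJ)/def2-SVP, in the gas phase, all of them; for the free energies every molecule counts as an ideal gas at 1 atm and 298.15 K. For the ethyl member the barrier in electronic energy is 19.5 kcal/mol, for the fluoro member it is 21.1 kcal/mol, a gap of 1.6 kcal/mol with the ethyl member as the lower. In free energy one finds a barrier of 19.8 kcal/mol for the ethyl member and of 21.4 kcal/mol for the fluoro member; the ethyl member's is the lower by 1.6 kcal/mol. The change from electronic energy to free energy moves the ethyl member's barrier by +0.3 kcal/mol and the fluoro member's by +0.3 kcal/mol; the gap, the fluoro member's barrier less the ethyl member's, stays at +1.6 kcal/mol: no move, to the tenth. For the 424 pairs counted in this class, which 368 reactions make up, barriers move by 0.3 kcal/mol in the median, gaps by 0.1 kcal/mol, each taken without its sign; in eight of ten pairs the gap moves by 0.3 kcal/mol at most; counted over the 82 pairs whose gap is called in electronic energy: the same order in free energy in 79, the other order in none, too close to call in 3; this pair is among those counted. With a further pair of the class in view, the gap in free energy is estimated as the gap in electronic energy, plus or minus 0.3 kcal/mol in eight cases of ten; a single barrier is another matter: its median move, 0.3 kcal/mol, is at least twice the gap's, 0.1 kcal/mol; none of these numbers says how accurate the harmonic treatment is. This pair's gap moves by 0.0 kcal/mol, within the 0.3 kcal/mol that eight of ten keep; and the order stands: the lower barrier is the ethyl member's in electronic energy and in free energy.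

How often such an estimate holds was counted on some computed cases of the class; for further cases it may hold less often.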